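Which bonds are made and broken in `COC(=O)[C:5]([C:2](C1CCCC1)=[CH2:4])=[N+:1]=[N-:7]>>COC(=O)[C:5]1=[C:2](C2CCCC2)[CH2:4][N:7]=[N:1]1`, and what barrier belongs to this step? As drawn, from left to right, this step is a 1,5-electrocyclisation of a vinyldiazo compound to a 3H-pyrazole. The bond to be made is C4-N7, and it joins the two ends of an open chain of five atoms: C4, C2, C5, N1 and N7. No pair of bonded atoms comes apart in the drawing. C4-C2 drops to a single bond, and C2-C5 rises to a double bond. In the reactant, C4 is a methylene end, doubly bonded to C2, and C2 carries a cyclopentyl group. C5 carries the methyl ester group and is doubly bonded to N1. N1 bears a formal positive charge, and the terminal N7 bears a formal negative charge. In the product, both nitrogens are free of formal charge, N1 is singly bonded to C5, and the five chain atoms make up a five-membered ring. Two hydrogens sit on C4 in that ring, next to N7. The geometries are those optimised in the gas phase, and a solvent model enters by single-point energies on them; the barriers told here are electronic energies, all at B3LYP-D3(BJ)/def2-SVP; as its zero a barrier has the reactant at its lowest located minimum. The barrier of this step is 25.3 kcal/mol in a conductor-like polarizable continuum model of acetonitrile, 25.2 kcal/mol in the SMD (solvation model based on density) continuum model of acetonitrile, a shift of -0.1 kcal/mol with the change of model. Looking at all 97 counted steps of this class, the shift of the barrier has -0.6 kcal/mol as its median and -0.7 kcal/mol to -0.3 kcal/mol as the span of eight in ten; this step belongs to those counted and lies above that span. When a further step of the class is taken up, take 0.6 kcal/mol off its barrier in the conductor-like model of acetonitrile to estimate the one in the SMD model of acetonitrile; the margin on that is 0.3 kcal/mol (so far does the span reach from its median); that margin is on the change of model alone. Taking this step as the case, 25.3 kcal/mol less 0.6 kcal/mol is 24.7 kcal/mol, and the calculation in the SMD model of acetonitrile has 25.2 kcal/mol, a distance of 0.5 kcal/mol, outside the margin; with nothing taken off the gap would be 0.1 kcal/mol: on this step the rule does worse than leaving the barrier as it is.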